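Notes to self on the isocyanide case. The forecaster's first thought on seeing `[C-:8]#[N+:4][CH:2](C)C(C)(O)O` next to `C[CH:2]([C:8]#[N:4])C(C)(O)O` was that a shift between neighbouring atoms should be at work. The forecaster pictured a triangular transition state in which C2, N4 and C8 would all be in contact at once.

What the drawings alone say: C2 carries a hydrogen, a methyl group, the carbon with the two hydroxyl groups, and N4 of the isocyanide group. In the product the same C2 carries C8 of a cyano group. The bond C2-N4 breaks. The bond C2-C8 forms. N4 and C8 are joined by a triple bond in both drawings.

On the barrier, the forecaster reasoned that the linear isocyanide would have to bend and that the migrating carbon would take on partial positive character. It reasoned that the groups on C2 would count mainly through how they could steady that charge. The methyl group was expected to help somewhat, while the diol carbon was expected to pull the other way through induction. The forecaster judged that the second effect should be weak since the diol carbon sits one bond removed. Its guessed barrier would therefore lie near what it thought typical of a secondary alkyl isocyanide.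

On the geometry, the forecaster expected a fairly symmetric triangle. It thought that C2-N4 would be stretched beyond its usual length and that C2-C8 would still be long. It guessed the carbon-carbon distance as the longer of the two, since it thought such a bond is the longer kind and would form somewhat after the nitrogen bond gives way. With both bonds expected to be partly changed to comparable degrees, the forecaster concluded that the transition state would be central.

Now the calculation, geometry to begin with. For the overall shape, the path has a single stage. The starting structure has C2-N4 measuring 1.43 Å at the reactant end of the path, and the optimised saddle point shows C2-N4 measuring 2.00 Å at the transition state. On that distance: the forecast of 1.85 Å for C2-N4 was 0.15 Å too short, which counts as a hit. The other side of the triangle is C2-C8 measuring 1.88 Å, to be set beside C2-C8 measuring 1.47 Å at the product end of the path. The blind forecast of 1.95 Å for C2-C8 at the transition state was 0.07 Å too long, which counts as a hit. The guess that the carbon-carbon distance would be the longer of the two did not hold, though: C2-N4 is the longer at the transition state.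

Next question for my notes: how high is the saddle point? A convention is needed here: the level is ωB97M-V/def2-TZVP//B3LYP-D3(BJ)/def2-SVP in the gas phase and the energies are given in electronic energy, unless something else is named; a barrier is counted from the minimum at the reactant end of the path. Across the three functionals, on the geometries optimised at B3LYP-D3(BJ)/def2-SVP, the saddle point's and those of the minima on both sides, the barrier in electronic energy above the minimum at the reactant end of the path in the gas phase comes to 42.9 kcal/mol at B3LYP-D3(BJ)/def2-SVP, 40.5 kcal/mol at M06-2X/def2-TZVP and 38.7 kcal/mol at ωB97M-V/def2-TZVP. As for the height, the blind forecast of 37.0 kcal/mol for the barrier in electronic energy above the minimum at the reactant end of the path at ωB97M-V/def2-TZVP//B3LYP-D3(BJ)/def2-SVP in the gas phase was 1.7 kcal/mol too low, which counts as a hit. The whole step comes with a -19.0 kcal/mol reaction energy in electronic energy between the minima at the two ends of the path at ωB97M-V/def2-TZVP//B3LYP-D3(BJ)/def2-SVP in the gas phase.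

Last question: how far have the two bonds come at the saddle point? One definition so I do not forget it: by bond order is meant the Wiberg bond order in the IAO basis, by charge the IAO charge, at B3LYP-D3(BJ)/def2-SVP. The computed structure has a C2-C8 bond order of 0.50 at the transition state and a C2-N4 bond order of 0.36. In terms of progress, C2-C8 stands at 47% of its change in bond order, and C2-N4 stands at 65% of its change in bond order. Averaging is already done: on average the two forming and breaking bonds stand at 56% of their change in bond order. Also worth keeping is a synchronicity of 0.83 at the transition state. Concerning where the saddle point lies on the path, the blind forecast that the transition state would be central holds: the saddle point is central.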